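`[CH:3]#[N+:1][NH-:8].CCO[C:6]#[CH:4]`

The ring of atoms in which the bonds change has five members at the saddle point of this step, C3, N1, N8, C6 and C4, and the reaction as drawn is `[CH:3]#[N+:1][NH-:8].CCO[C:6]#[CH:4]>>CCO[c:6]1[nH:8][n:1][cH:3][cH:4]1`. Three of these atoms come from the nitrile imine `[CH:3]#[N+:1][NH-:8]`, a chain of carbon, nitrogen and nitrogen: C3 bears one hydrogen and is triply bonded to N1, N1 carries a formal positive charge, and N8 bears one hydrogen and a formal negative charge. The other two come from ethoxyacetylene `[CH:4]#[C:6]OCC`, whose triple bond joins C4, which bears a hydrogen, to C6, which bears the ethoxy group through its oxygen. The ends of the three-atom chain are C3 and N8, and the ends of the alkyne are C4 and C6, so two new bonds are enough to close a ring. The labels fix the pairing: C3-C4 forms at the carbon end of the chain and N8-C6 forms at the nitrogen end, in the same step. No atom leaves, and every atom of both reactants is found in the product `CCO[c:6]1[cH:4][cH:3][n:1][nH:8]1`. The ethoxy group therefore stands on the ring carbon C6, between N8 and C4, and the unsubstituted carbons C3 and C4 are neighbours. Counting round the drawn five-membered ring of the product gives C6, N8, N1, C3, C4 and back to C6. In a Kekulé drawing of this ring the triple bond C3-N1 becomes a double bond, and the triple bond C4-C6 becomes a double bond as well. Hydrogen does not move: C3, C4 and N8 each keep the hydrogen they bear in the reactants, and N1, which has none, ends as the ring nitrogen bonded to C3 and N8. The two formal charges of the chain are gone in the neutral product. How high is the barrier to this ring closure?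

Energies are electronic, at B3LYP-D3(BJ)/def2-SVP; the barrier is counted from the complex of the two partners; each number in a solvent rests on single points at the gas-phase geometries and is set against the gas phase; 0.5 kcal/mol or less counts as about the same. The calculation gives the step a barrier of 14.1 kcal/mol in the gas phase. In acetonitrile the conductor-like model lowers the barrier by 0.4 kcal/mol and SMD lowers it by 1.5 kcal/mol: the first counts as about the same as in the gas phase. The ethoxy oxygen stays bonded to C6 in reactant and product. In toluene the conductor-like model lowers the barrier by 0.2 kcal/mol and SMD lowers it by 1.1 kcal/mol: the first counts as about the same as in the gas phase. The ethyl group lies outside the ring of reacting atoms, and none of its bonds changes. Acetonitrile and toluene leave the barrier about where the other does, 0.2 kcal/mol apart, both in the conductor-like model. N1 stands between C3 and N8 in reactant and product. Charges are IAO charges. The five labelled atoms are C3, N1 and N8 of the nitrile imine and C4 and C6 of the alkyne, and they carry the two bonds that form, C3-C4 and N8-C6, and the three whose bond order changes, N1-N8, C3-N1 and C4-C6. Signs aside, the labelled atoms bear 0.20 e less charge at the transition state than at the reactant end of the path. Take 100 steps computed alike whose labelled atoms bear over 0.10 e less charge, signs aside, at the transition state: acetonitrile in the conductor-like model lowers the barrier in 31 of them, leaves it about the same in 36 and raises it in 33; this step is among the 36 with about the same barrier; in SMD acetonitrile lowers this step's barrier.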